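Question: for the cycloaddition `Cl[C:2]1=[CH:3][CH:5]=[CH:6]C1.CNC(=O)[CH:4]=[CH2:1]>>CNC(=O)[C@@H:4]1[C@:2]2(Cl)C[C@@H:6]([CH:5]=[CH:3]2)[CH2:1]1`, how does the computed barrier depend on the level of theory at which the energy is evaluated?

At the saddle point the reacting atoms C1, C4, C2, C3, C5 and C6 form a ring of six atoms, and every bond that changes lies in it. The diene `Cl[C:2]1=[CH:3][CH:5]=[CH:6]C1` is a five-membered carbocycle with its two double bonds held s-cis; C2 carries the chlorine and C6 is the other end of the diene. The alkene partner `[CH2:1]=[CH:4]C(=O)NC` has a methylene end, C1, and next to it C4, which bears the N-methyl amide group. Reading the product `CNC(=O)[C@H:4]1[CH2:1][C@@H:6]2[CH:5]=[CH:3][C@@:2]1(Cl)C2` against the reactants, two bonds form: C2-C4 is a new bond between the chlorinated carbon and the amide-bearing carbon, and C6-C1 is a new bond to the methylene end. Within the diene, C2-C3 drops to a single bond and C5-C6 drops to a single bond, while C3-C5 rises to a double bond. In the alkene, C4-C1 drops to a single bond. The product is a bridged bicycle, and the approach treated is the exo one.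

The saddle point and the minima on both sides were optimised at B3LYP-D3(BJ)/def2-SVP in the gas phase. Every other level enters as a single point on those geometries. Two things are open. By how much does the barrier differ when the energy is taken at each of the other levels? What are the barriers themselves?

An energy needs a convention: what follows is electronic energy at B3LYP-D3(BJ)/def2-SVP in the gas phase wherever nothing else is named, with each barrier counted from the separated molecules.

The shifts come first, one functional name after another and then one basis set after another. According to the calculation, going from B3LYP-D3(BJ)/def2-SVP to M06-2X/6-31G(d)//B3LYP-D3(BJ)/def2-SVP, in electronic energy in the gas phase, raises the barrier, counted from the separated molecules, by 2.9 kcal/mol. Next, going from B3LYP-D3(BJ)/def2-SVP to ωB97X-D/def2-SVP//B3LYP-D3(BJ)/def2-SVP, in electronic energy in the gas phase, raises the barrier, counted from the separated molecules, by 4.8 kcal/mol. Finally, going from B3LYP-D3(BJ)/def2-SVP to ωB97X-D/6-311+G(d,p)//B3LYP-D3(BJ)/def2-SVP, in electronic energy in the gas phase, raises the barrier, counted from the separated molecules, by 7.5 kcal/mol.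

Now the barriers, in the same order. At the geometry's own level the step has a barrier of 5.6 kcal/mol in electronic energy above the separated molecules at B3LYP-D3(BJ)/def2-SVP in the gas phase. The first single point yields a barrier of 8.4 kcal/mol in electronic energy above the separated molecules at M06-2X/6-31G(d)//B3LYP-D3(BJ)/def2-SVP in the gas phase. The second comes out as a barrier of 10.4 kcal/mol in electronic energy above the separated molecules at ωB97X-D/def2-SVP//B3LYP-D3(BJ)/def2-SVP in the gas phase. The third leaves a barrier of 13.0 kcal/mol in electronic energy above the separated molecules at ωB97X-D/6-311+G(d,p)//B3LYP-D3(BJ)/def2-SVP in the gas phase.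

The reaction energies are taken likewise. The geometry's own level has a reaction energy of -31.2 kcal/mol in electronic energy between the separate, relaxed molecules of the two sides at B3LYP-D3(BJ)/def2-SVP in the gas phase. Then comes a reaction energy of -36.7 kcal/mol in electronic energy between the separate, relaxed molecules of the two sides at M06-2X/6-31G(d)//B3LYP-D3(BJ)/def2-SVP in the gas phase. After that stands a reaction energy of -37.2 kcal/mol in electronic energy between the separate, relaxed molecules of the two sides at ωB97X-D/def2-SVP//B3LYP-D3(BJ)/def2-SVP in the gas phase. The series closes with a reaction energy of -32.9 kcal/mol in electronic energy between the separate, relaxed molecules of the two sides at ωB97X-D/6-311+G(d,p)//B3LYP-D3(BJ)/def2-SVP in the gas phase.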